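`CO[C:1](=[CH2:9])[N-:5][N+:3]#[C:8]c1ccc(Br)cc1`

C8-C9 is the one bond I have to make in `CO[C:1](=[CH2:9])[N-:5][N+:3]#[C:8]c1ccc(Br)cc1>>CO[C:1]1=[N:5][N:3]=[C:8](c2ccc(Br)cc2)[CH2:9]1`. I see no bond that breaks. C1-C9 drops to a single bond. N5-C1 rises to a double bond. C8-N3 is drawn triple on the left and double on the right. The methoxy group stays on C1, and the bromophenyl ring stays on C8. The product has a five-membered ring.

As drawn, from left to right, this step is a 1,5-electrocyclisation of an N-vinyl nitrile imine.

I have the structures, and now I want a number. How high is the barrier? One saddle point, so which barrier do I mean? Which kind of energy, which level, which medium?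

I fix my convention before I quote anything. Unless something else is named, an energy here is an electronic energy at ωB97M-V/def2-TZVP on geometries from B3LYP-D3(BJ)/def2-SVP in the gas phase and a barrier is counted from the reactant at its lowest located minimum. The calculation gives a barrier that comes to 12.1 kcal/mol in electronic energy above the reactant at its lowest located minimum at ωB97M-V/def2-TZVP//B3LYP-D3(BJ)/def2-SVP in the gas phase. I take that as my reference.

Now I walk through the kinds of energy, one at a time. Zero-point energy comes next, and with it I have a barrier that comes to 11.6 kcal/mol in electronic energy with zero-point energy above the reactant at its lowest located minimum at ωB97M-V/def2-TZVP//B3LYP-D3(BJ)/def2-SVP in the gas phase. Enthalpy is my next stop. The enthalpy of activation is the enthalpy of the saddle point minus the enthalpy of the reactant. Here I write down a barrier that comes to 11.0 kcal/mol in enthalpy above the reactant at its lowest located minimum at ωB97M-V/def2-TZVP//B3LYP-D3(BJ)/def2-SVP in the gas phase. Free energy comes after that, and the calculation has a barrier that comes to 12.9 kcal/mol in free energy (harmonic, 1 atm) above the reactant at its lowest located minimum at ωB97M-V/def2-TZVP//B3LYP-D3(BJ)/def2-SVP in the gas phase. I change the treatment of the low modes and arrive at a barrier that comes to 12.4 kcal/mol in free energy (low modes after Grimme, 1 atm) above the reactant at its lowest located minimum at ωB97M-V/def2-TZVP//B3LYP-D3(BJ)/def2-SVP in the gas phase. I return to the harmonic modes, change the standard state, and note a barrier that comes to 12.9 kcal/mol in free energy (harmonic, 1 M) above the reactant at its lowest located minimum at ωB97M-V/def2-TZVP//B3LYP-D3(BJ)/def2-SVP in the gas phase. Both changes in place leave me with a barrier that comes to 12.4 kcal/mol in free energy (low modes after Grimme, 1 M) above the reactant at its lowest located minimum at ωB97M-V/def2-TZVP//B3LYP-D3(BJ)/def2-SVP in the gas phase.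

I keep the geometries and change the level. On the geometries optimised at B3LYP-D3(BJ)/def2-SVP, the saddle point's and those of the minima on both sides, the barrier in electronic energy above the reactant at its lowest located minimum in the gas phase comes to 15.2 kcal/mol at B3LYP-D3(BJ)/def2-SVP, 15.7 kcal/mol at PBE0-D3(BJ)/def2-SVP, 15.0 kcal/mol at ωB97X-D/def2-SVP and 12.1 kcal/mol at ωB97M-V/def2-TZVP. I check two of these one by one. With B3LYP-D3(BJ)/def2-SVP as the reference, PBE0-D3(BJ)/def2-SVP//B3LYP-D3(BJ)/def2-SVP moves the barrier, counted from the reactant at its lowest located minimum, by no more than 0.5 kcal/mol, in electronic energy in the gas phase: the two values count as about the same. With B3LYP-D3(BJ)/def2-SVP as the reference, ωB97X-D/def2-SVP//B3LYP-D3(BJ)/def2-SVP moves the barrier, counted from the reactant at its lowest located minimum, by no more than 0.2 kcal/mol, in electronic energy in the gas phase: the two values count as about the same.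

Solvent comes last. At B3LYP-D3(BJ)/def2-SVP, in electronic energy, a conductor-like polarizable continuum model of acetonitrile in place of the gas phase moves the barrier, counted from the reactant at its lowest located minimum, by 0.6 kcal/mol: the two values count as about the same. With the second model of that solvent, at B3LYP-D3(BJ)/def2-SVP, in electronic energy, the SMD (solvation model based on density) continuum model of acetonitrile in place of the gas phase moves the barrier, counted from the reactant at its lowest located minimum, by 0.8 kcal/mol: the two values count as about the same. I turn to the other solvent. At B3LYP-D3(BJ)/def2-SVP, in electronic energy, a conductor-like polarizable continuum model of toluene in place of the gas phase moves the barrier, counted from the reactant at its lowest located minimum, by 0.3 kcal/mol: the two values count as about the same. With its second model, at B3LYP-D3(BJ)/def2-SVP, in electronic energy, the SMD (solvation model based on density) continuum model of toluene in place of the gas phase moves the barrier, counted from the reactant at its lowest located minimum, by 0.5 kcal/mol: the two values count as about the same.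

Where does the step lead? The step has a -46.3 kcal/mol reaction energy in electronic energy between the minima at the two ends of the path at B3LYP-D3(BJ)/def2-SVP in the gas phase. The step also has a -57.6 kcal/mol reaction energy in electronic energy between the minima at the two ends of the path at ωB97M-V/def2-TZVP//B3LYP-D3(BJ)/def2-SVP in the gas phase.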